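The ring of reacting atoms at the transition state of `[CH:5]#[N+:2][O-:4].C=CC(=O)OC[CH:1]=[CH2:7]>>C=CC(=O)OC[C@H:1]1[O:4][N:2]=[CH:5][CH2:7]1` has five atoms: C5, N2 and O4 from `[CH:5]#[N+:2][O-:4]`, C1 and C7 from `C=CCOC(=O)C=C`. Read the left side of the arrow atom by atom. In `[CH:5]#[N+:2][O-:4]` a chain of three heavy atoms runs from C5, which carries the one hydrogen, through N2 to O4. C5 is triply bonded to N2, N2 bears a formal positive charge, and O4 bears a formal negative charge. C5 and O4 are the two ends of this chain, and the product shows a new bond at each of them.

The other partner is an ester with two carbon-carbon double bonds, one in the acryloyl part and one in the allyl part. The acryloyl double bond stands next to the carbonyl group and is drawn unchanged on the right side of the arrow. The allyl double bond, C7-C1, is the one that reacts. C7 is its terminal methylene end, and C1 carries a hydrogen and the methylene group that links it to the ester oxygen.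

Pairing the ends gives the connectivity: C5 is joined to C7, and O4 is joined to C1. So C5-C7 forms and O4-C1 forms in the same step, the oxygen end of the chain going to the substituted carbon and the carbon end to the terminal one. C7-C1 drops to a single bond. N2 and O4 carry no formal charge in the product.

The product `C=CC(=O)OC[C@@H:1]1[CH2:7][CH:5]=[N:2][O:4]1` is a five-membered ring of C1, O4, N2, C5 and C7. C7 is a methylene group between C1 and C5, and C5 still bears its hydrogen. C1 is a stereocentre, drawn as one configuration, and it carries the side chain that ends in the acryloyl double bond.

Each number in a solvent rests on single points at the gas-phase geometries, in electronic energy at B3LYP-D3(BJ)/def2-SVP, and is set against the gas phase; the barrier is counted from the complex of the two partners; up to 0.5 kcal/mol counts as about the same. The calculation finds a barrier of 11.5 kcal/mol in the gas phase. In acetonitrile the conductor-like model raises the barrier by 1.4 kcal/mol and SMD raises it by 1.0 kcal/mol. In toluene the conductor-like model raises the barrier by 0.7 kcal/mol and SMD raises it by 0.6 kcal/mol. In the conductor-like model the barrier comes out 0.7 kcal/mol higher in acetonitrile than in toluene. The charges are IAO charges. The labelled atoms are C1 and C7 of the allyl double bond and C5, N2 and O4 of `[CH:5]#[N+:2][O-:4]`: at them C5-C7 and O4-C1 form, C7-C1 drops to a single bond, C5-N2 is drawn triple on the left and double on the right, and N2-O4 is drawn single on both sides. The labelled atoms bear 0.19 e less charge, whatever its sign, at the transition state than at the reactant end of the path. Take 100 steps computed alike whose labelled atoms bear over 0.10 e less charge, signs aside, at the transition state: acetonitrile in the conductor-like model lowers the barrier in 31 of them, leaves it about the same in 36 and raises it in 33; this step is among the 33 with the higher barrier; in SMD acetonitrile raises this step's barrier.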